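On the board we have a five-membered ring with two neighbouring heteroatoms, an oxygen and a nitrogen, a methyl group on the carbon beside nitrogen and an amino group on the carbon beside oxygen; one ring carbon carries a hydrogen. The whole step is `C[c:3]1[n:6][o:4][c:1](N)[cH:8]1>>C[C:3]([N:6]=[O:4])=[C:8]=[CH:1]N`. The ring opens to a nitroso-substituted allene: C1-H8 forms, C8-H8 breaks, O4-C1 breaks.

The Wiberg bond orders (IAO basis, at B3LYP-D3(BJ)/def2-SVP) of the bonds that change, each at the reactant end of the path, at the transition state and at the product end: C1-H8 0.00, 0.69, 0.91; C8-H8 0.95, 0.19, 0.00; O4-C1 1.14, 0.86, 0.01; C3-C8 1.24, 1.20, 1.81; C1-C8 1.48, 1.20, 1.79; C3-N6 1.62, 1.62, 1.00; N6-O4 1.02, 1.16, 1.87.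

H8 is the lone ring hydrogen, and O4-C1 is the bond between the ring oxygen and the amino-bearing carbon. Along the computed path, at the transition state C8-H8, which breaks, has gone through 80% of its change in bond order, the most among the bonds that form or break, and O4-C1, which breaks, through 25%, the least. The transition state has a single imaginary frequency of 541i cm-1; of the stretching of the three forming and breaking bonds in that mode C8-H8 makes up the largest share, 91%.

The IAO charges on the named atoms, at B3LYP-D3(BJ)/def2-SVP, in e, again at the reactant end of the path, the transition state and the product end: H8 0.15, 0.23, 0.16; C8 -0.33, -0.26, -0.07; C3 0.13, 0.08, 0.04; N6 -0.18, -0.05, 0.06; O4 -0.20, -0.22, -0.24; C1 0.32, 0.16, -0.03.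

C1 is the ring carbon that holds the amino group, with the ring oxygen on one side and C8 on the other. In the calculation, the largest shift toward negative charge among the named atoms on the way to the transition state is C1's: 0.16 e. N6 is the ring nitrogen, sitting between the methyl-bearing carbon C3 and the oxygen O4, and it ends as the nitrogen of the nitroso group. We see that among the named atoms N6 has become more positive by 0.13 e on the way to the transition state, more than any other. The Wiberg orders of an atom's own changing bonds, summed at the reactant end of the path, then at the transition state, then at the product end: C1 (C1-H8, O4-C1 and C1-C8): 2.62, 2.75, 2.71, with a value at the transition state that is neither its lowest nor its highest by as much as 0.10; N6 (C3-N6 and N6-O4): 2.64, 2.78, 2.87, with a value at the transition state that is neither its lowest nor its highest by as much as 0.10.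

For this shift of H8 with opening of the ring, the calculation gives a barrier in electronic energy above the minimum at the reactant end of the path at ωB97M-V/def2-TZVP//B3LYP-D3(BJ)/def2-SVP in the gas phase that comes to 82.8 kcal/mol.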